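What sits on and next to the reacting atoms? The reactant, `COC[C:4]1=[C:2](C(C)(C)C)[O:7][C:9](=[O:1])[C:3]1=[O:6]`, is a five-membered ring of four carbons and one oxygen. C4 carries a methoxymethyl group through its methylene carbon, and C2 carries a tert-butyl group through its quaternary carbon. C4 and C2 are joined by the one carbon-carbon double bond of the ring. O7 is the ring oxygen, bound to C2 and to C9. C9 and C3 are neighbours in the ring, and each bears a carbonyl oxygen: O1 on C9, O6 on C3. C3 closes the ring through its bond to C4.

The step as drawn is `COC[C:4]1=[C:2](C(C)(C)C)[O:7][C:9](=[O:1])[C:3]1=[O:6]>>COC[C:4]([C:2](C(C)(C)C)=[O:7])=[C:3]=[O:6].[C-:9]#[O+:1]`. As drawn, from left to right, this step is a loss of carbon monoxide from a furan-2,3-dione to an alpha-oxoketene.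

Which atoms leave the ring? C9 and O1 depart as one unit, the two-atom product `[C-:9]#[O+:1]`. C9 holds two ring bonds, and both are lost: O7-C9 breaks and C9-C3 breaks. No pair of atoms that stands apart in the reactant becomes bonded in this step. C9-O1 rises to a triple bond.

What does the opened chain become? The ring is gone, and the second product is `COC[C:4](=[C:3]=[O:6])[C:2](=[O:7])C(C)(C)C`. O7 stays on C2, and O7-C2 rises to a double bond: C2 is now a ketone carbon bearing the tert-butyl group. C4-C2 drops to a single bond and C3-C4 rises to a double bond. C4 now bears the methoxymethyl group, C2 and C3, while C3 is the ketene carbon, doubly bound to both C4 and O6.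

Geometries from B3LYP-D3(BJ)/def2-SVP; on them electronic energies in the gas phase, barriers from the reactant at its lowest located minimum. This step's barrier is 34.4 kcal/mol at B3LYP-D3(BJ)/def2-SVP and 30.7 kcal/mol at B3LYP-D3(BJ)/def2-TZVP: it moves by -3.7 kcal/mol. Its class, 219 steps computed alike, has a median of -3.4 kcal/mol for that change, with eight of ten from -4.3 kcal/mol to -2.9 kcal/mol: this step lies inside that span. The barrier at B3LYP-D3(BJ)/def2-SVP with the class's median added came within 0.9 kcal/mol of the barrier at B3LYP-D3(BJ)/def2-TZVP in eight of ten or more of these steps: allow for as much on a next step of the class. For this step too the sum came within the allowance: 31.0 kcal/mol, 0.3 kcal/mol from its barrier at B3LYP-D3(BJ)/def2-TZVP.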